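`CC(C)O[C:7](=[CH2:2])[CH2:3][N+:1](C)(C)[O-:6]>>CC(C)O[C:7]([CH2:2][O:6][N:1](C)C)=[CH2:3]`

`CCC(=O)[C:7](=[CH2:2])[CH2:3][N+:1](C)(C)[O-:6]>>CCC(=O)[C:7]([CH2:2][O:6][N:1](C)C)=[CH2:3]`

The two reactions drawn here belong to one class: read from left to right, each is a [2,3]-Meisenheimer rearrangement of an allylic amine oxide.

In the isopropoxy member and the propanoyl member alike, the reacting framework is the same. Nitrogen N1 carries two methyl groups, the oxygen O6 and the methylene carbon C3; N1 bears a positive formal charge and O6 a negative one. C3 is joined to C7, and C7 is double-bonded to the terminal methylene carbon C2. In both reactions, C2-O6 forms and C3-N1 breaks in the same step, while C7-C3 rises to a double bond and C2-C7 drops to a single bond. The nitrogen-oxygen bond stays in place throughout.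

The one group that is changed stands on C7: an isopropoxy group, attached through its oxygen, in the isopropoxy member, and a propanoyl group, attached through its carbonyl carbon, in the propanoyl member. C7 is the middle carbon of the allyl unit. It keeps its three neighbours and lies next to both C2 and C3, the two carbons that gain or lose a bond.

Each product is uncharged. C3 is now the terminal methylene carbon, and C2 carries O6, which remains bonded to the dimethylamino nitrogen N1. The varied group is still on C7.

No structure is optimised anew for either level: the geometries are those of B3LYP-D3(BJ)/def2-SVP; both members' barriers are counted from the reactant at its lowest located minimum; which barrier is the lower is said only for gaps over 1.0 kcal/mol; all barriers here are electronic energies in the gas phase.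

At B3LYP-D3(BJ)/def2-SVP, the isopropoxy member has a barrier of 13.8 kcal/mol and the propanoyl member one of 10.0 kcal/mol; between the two lies a gap of 3.8 kcal/mol, the propanoyl member being the lower.

The isopropoxy member's barrier stands at 18.3 kcal/mol and the propanoyl member's at 12.0 kcal/mol at B3LYP-D3(BJ)/def2-TZVP; between the two lies a gap of 6.3 kcal/mol, the propanoyl member being the lower.

From B3LYP-D3(BJ)/def2-SVP to B3LYP-D3(BJ)/def2-TZVP the isopropoxy member's barrier moves by +4.5 kcal/mol and the propanoyl member's by +2.0 kcal/mol; taken as the propanoyl member's barrier less the isopropoxy member's, the gap is -3.8 kcal/mol at B3LYP-D3(BJ)/def2-SVP and -6.3 kcal/mol at B3LYP-D3(BJ)/def2-TZVP, a move of 2.5 kcal/mol.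

With 196 pairs of 103 reactions of this class counted, barriers move by 2.4 kcal/mol in the median, gaps by 0.5 kcal/mol, each taken without its sign; in eight of ten pairs the gap moves by 1.2 kcal/mol at most; taken over the 110 pairs whose gap is called at B3LYP-D3(BJ)/def2-SVP: the same order at B3LYP-D3(BJ)/def2-TZVP in 96, the other order in none, too close to call in 14; this pair is one of those counted.

With a further pair of the class in view, the estimate of the gap at B3LYP-D3(BJ)/def2-TZVP is the gap at B3LYP-D3(BJ)/def2-SVP, to within 1.2 kcal/mol in eight cases of ten; a single barrier is another matter: its median move, 2.4 kcal/mol, is at least twice the gap's, 0.5 kcal/mol; these numbers leave aside how near either level comes to the truth.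

This pair's own move of the gap, 2.5 kcal/mol, lies beyond the 1.2 kcal/mol that covers eight cases of ten; the pair's order holds: the propanoyl member has the lower barrier at B3LYP-D3(BJ)/def2-SVP and at B3LYP-D3(BJ)/def2-TZVP.

How often such an estimate holds was counted on some computed cases of the class; for further cases it may hold less often.

With the geometries unchanged, a better level, ωB97M-V/def2-TZVP, gives barriers of 27.2 kcal/mol for the isopropoxy member and 17.3 kcal/mol for the propanoyl member.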